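At the sight of `COC(=O)[C:8]1=[C:9](OC(F)(F)F)[C@H:6]2O[C@@H:7]1[CH:3]=[CH:4]2>>COC(=O)[C:8]#[C:9]OC(F)(F)F.o1[cH:6][cH:4][cH:3][cH:7]1`, the forecaster thought at once that the bicyclic frame would fall apart into two fragments. I begin where it began, with the drawing, and I read it atom by atom. C6 and C7 are the bridgehead carbons. Each of them is bonded to the bridging oxygen. C3 and C4 are joined by a double bond. C8 and C9 are joined by another. C8 bears the ester group, and C9 bears the trifluoromethoxy group. C6 is bonded to C9, and C7 is bonded to C8. Those are the two bonds that break, C6-C9 and C7-C8. With them gone, C8 and C9 leave as the alkyne `COC(=O)C#COC(F)(F)F`. C3, C4, C6, C7 and the oxygen stay behind as the furan `c1ccoc1`. That settles the atoms, and I move on.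

As drawn, from left to right, this step is a retro-Diels-Alder loss of an alkyne from a 7-oxanorbornadiene to a furan.

How high is the climb? The forecaster reasoned that the energy released on reaching the furan would pull the transition state down. It also reasoned that the alkyne would be a fragment of no special stability, so that the step would not be strongly downhill. The forecaster guessed a height from those two pulls.

Next, the two bonds. The forecaster reasoned that the ester group on C8 could accept electron density. It reasoned that the ring oxygen next to C7 could donate into a positive centre growing at C7. Stretching C6-C9 would put negative character on C9. The forecaster thought the oxygen on C9 would resist that. So C7-C8 should be stretched further than C6-C9. The forecaster guessed a length for each bond on those grounds of its own.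

One more question remains, the place of the transition state on the path. The forecaster argued that the drive to fragment would balance the cost of unwinding the bicycle. It expected a transition state near the middle of the path.

Now I turn to the calculation. What follows is electronic energy at M06-2X/def2-TZVP on geometries from B3LYP-D3(BJ)/def2-SVP in the gas phase wherever nothing else is named, with each barrier counted from the minimum at the reactant end of the path. I want the height of the climb, and I want it from several methods. Keeping the structures of the saddle point and of the minima on both sides as B3LYP-D3(BJ)/def2-SVP gave them, the barrier in electronic energy above the minimum at the reactant end of the path in the gas phase is 39.1 kcal/mol at B3LYP-D3(BJ)/def2-SVP, 39.5 kcal/mol at B3LYP/6-31G(d), 40.4 kcal/mol at B3LYP-D3(BJ)/6-31G(d), 44.5 kcal/mol at ωB97X-D/6-311+G(d,p) and 41.5 kcal/mol at M06-2X/def2-TZVP. The blind forecast of 27.0 kcal/mol for the barrier in electronic energy above the minimum at the reactant end of the path at M06-2X/def2-TZVP//B3LYP-D3(BJ)/def2-SVP in the gas phase came out 14.5 kcal/mol too low.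

I also write down the balance of the step, an 18.7 kcal/mol reaction energy in electronic energy between the minima at the two ends of the path at M06-2X/def2-TZVP//B3LYP-D3(BJ)/def2-SVP in the gas phase.

Now the surrounding medium. Going from the gas phase to a conductor-like polarizable continuum model of acetonitrile at B3LYP-D3(BJ)/def2-SVP, in electronic energy, lowers the barrier, counted from the reactant at its lowest located minimum, by 2.0 kcal/mol. Going from the gas phase to a conductor-like polarizable continuum model of toluene at B3LYP-D3(BJ)/def2-SVP, in electronic energy, moves the barrier, counted from the reactant at its lowest located minimum, by 1.0 kcal/mol, which counts as about the same.

Next, the saddle point itself. I check its character, and it has a single imaginary frequency of 347i cm-1. The path runs in one stage.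

I take the bonds one at a time, beginning with the one at C9. The reactant has C6-C9 at 1.55 Å at the reactant end of the path. The saddle point has C6-C9 at 1.89 Å at the transition state. The forecast of 2.08 Å for C6-C9 came out 0.19 Å too long.

Then the bond at C8. The reactant has C7-C8 at 1.56 Å at the reactant end of the path. The saddle point has C7-C8 at 2.64 Å at the transition state. The forecast of 2.28 Å for C7-C8 came out 0.36 Å too short.

How far has each bond come? By bond order is meant the Wiberg bond order in the IAO basis, by charge the IAO charge, at B3LYP-D3(BJ)/def2-SVP. For the two breaking bonds I read C6-C9 with a bond order of 0.50 at the transition state and C7-C8 with a bond order of 0.19. The alkyne end shows C8-C9 with a bond order of 2.26. Around the ring that becomes furan I read C6-C4 with a bond order of 1.26, C3-C7 with a bond order of 1.41 and C4-C3 with a bond order of 1.48.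

I go back to the imaginary mode for a moment. Of the stretching of the two breaking bonds in the imaginary mode, C6-C9 makes up 85%.

Now the place on the path. C6-C9 stands at 48% of its change in bond order at the transition state. C7-C8 stands at 80% of its change in bond order. On average the two breaking bonds stand at 64% of their change in bond order. The two breaks run with a synchronicity of 0.74 at the transition state. As for the sequence, along the path C7-C8 changes before C6-C9. The blind forecast that the transition state would be central does not hold: the transition state is late.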